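`CN(C)C(=O)[C:6]1=[C:9](C)[N:4](C)[C:8](=[O:1])[C:10]1=[O:3]`

Methyl groups sit on N4 and on C9, and a dimethylamide group sits on C6, in the reaction `CN(C)C(=O)[C:6]1=[C:9](C)[N:4](C)[C:8](=[O:1])[C:10]1=[O:3]>>CN(C)C(=O)[C:6](/[C:9](C)=[N:4]/C)=[C:10]=[O:3].[C-:8]#[O+:1]`. As drawn, from left to right, this step is a loss of carbon monoxide from a pyrrole-2,3-dione to an imidoylketene. The reactant is a five-membered ring of one nitrogen and four carbons. Within it, N4 is bonded to C8 and C9, C8 bears O1 and C10 bears O3 as carbonyl oxygens, the two carbonyl carbons C8 and C10 are bonded to each other, and a carbon-carbon double bond joins C6 and C9. The product side holds two molecules: the open-chain imidoylketene `C/[N:4]=[C:9](\C)[C:6](=[C:10]=[O:3])C(=O)N(C)C` and carbon monoxide `[C-:8]#[O+:1]`. N4-C8 breaks and C8-C10 breaks, and both lost bonds end at C8, which leaves the ring with O1. No bond forms between atoms that were unbonded in the reactant. C8-O1 rises to a triple bond, with a formal negative charge on C8 and a formal positive charge on O1. N4-C9 rises to a double bond, and N4 keeps two carbon neighbours, C9 and its methyl carbon. C6-C9 drops to a single bond. C10-C6 rises to a double bond, and C10 has C6 and O3 as its two neighbours, doubly bonded to each. The energies are electronic, in the gas phase; a reaction energy is the difference between the separate, relaxed molecules of the two sides; the geometries come from B3LYP-D3(BJ)/def2-SVP and stay the same at both levels. At B3LYP-D3(BJ)/def2-SVP this step's reaction energy is 45.8 kcal/mol; at B3LYP-D3(BJ)/def2-TZVP it is 36.8 kcal/mol: the reaction energy shifts by -9.0 kcal/mol. For this class (226 counted steps), the median shift is -9.1 kcal/mol, with eight of ten between -9.6 kcal/mol and -8.5 kcal/mol; among those counted, this step lies inside that span. Given a further step of the class, the estimate of the reaction energy at B3LYP-D3(BJ)/def2-TZVP is the value at B3LYP-D3(BJ)/def2-SVP less 9.1 kcal/mol; 0.6 kcal/mol is the margin, as far as that span reaches from the median; what the margin covers is the shift's spread among the counted steps, not the error of either level. This step by the rule: 45.8 kcal/mol less 9.1 kcal/mol comes to 36.7 kcal/mol, against 36.8 kcal/mol at B3LYP-D3(BJ)/def2-TZVP, 0.1 kcal/mol away, inside the margin.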